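I start with what the forecaster had in hand. It saw the structures, the list of bonds that change, the level and the medium. It saw no number from any calculation. I read the drawing the same way, and I hold each point before I go on.

The step as drawn is `C[C@H:6]1[CH:5]=[C:2](Cl)[CH2:9][C:7](=O)[O:1]1>>C/[CH:6]=[CH:5]\[C:2](Cl)=[CH2:9].O=[C:7]=[O:1]`.

As drawn, from left to right, this step is a retro-hetero-Diels-Alder loss of carbon dioxide from a 3,6-dihydro-2-pyranone to a diene.

I walk round the ring. It has six atoms: O1, C7, C9, C2, C5 and C6. C7 sits between O1 and C9 and carries the carbonyl oxygen. C9 is a methylene carbon. C2 carries the chlorine and shares the ring double bond with C5. C6 carries the methyl group and closes the ring through O1.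

Now the changes. Two bonds break, C6-O1 and C9-C7. C9-C2 rises to a double bond. C5-C6 rises to a double bond. C2-C5 drops to a single bond. O1-C7 rises to a double bond, and C7 leaves with both oxygens as carbon dioxide. The remaining chain of four carbons is the diene, with the chlorine on C2 and the methyl group on C6.

That is all the drawing gives. The rest of the forecast is reasoning. The forecaster pictured the two ring bonds stretching in the same event. It reasoned that the step would need both bonds drawn out past their normal lengths before the top of the climb. The forecaster thought the methyl group on C6 would help in a small way as C6-O1 stretched. The forecaster judged that the chlorine on C2 would soften the cost of disturbing the pi system. It assumed that neither group would change the basic character of the step. The barrier was expected to come from that stretching of the two bonds. The saddle point was expected to sit in the middle of the path in geometric terms.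

So I have three things to settle. How long are the two breaking bonds at the top? How far along is the path there? How high is the climb?

I go to the calculation now. The top of the path comes with a single imaginary frequency of 506i cm-1. The path has a single stage.

I take the carbon-carbon bond next, with C9-C7 measuring 1.52 Å at the reactant end of the path and C9-C7 measuring 1.76 Å at the transition state. The forecast of 2.25 Å for C9-C7 is 0.49 Å longer than the calculated value.

The carbon-oxygen bond is my next stop, and the optimised structures have C6-O1 measuring 1.44 Å at the reactant end of the path and C6-O1 measuring 2.25 Å at the transition state. The forecast of 2.05 Å for C6-O1 is 0.20 Å shorter than the calculated value.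

Lengths alone leave me short, so I turn to electrons. The bond orders are of Wiberg's kind, in the IAO basis and the charges are IAO charges, at B3LYP-D3(BJ)/def2-SVP. The breaking pair stands at a bond order of 0.62 for C9-C7 at the transition state and a bond order of 0.23 for C6-O1. The two carbon-carbon bonds of the diene give a bond order of 1.26 for C9-C2 and a bond order of 1.46 for C5-C6. The remaining pair gives a bond order of 1.52 for O1-C7 and a bond order of 1.40 for C2-C5.

I put those on a scale. C9-C7 has made 35% of its change in bond order. C6-O1 has made 75% of its change in bond order. On average the two breaking bonds stand at 55% of their change in bond order. I note a synchronicity of 0.64 at the transition state.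

On where the top lies along the path: the blind forecast that the transition state would be central holds: the saddle point is central.

I still want the sequence. Along the path C6-O1 changes before C9-C7. The motion over the top has its own split. C9-C7 makes up 57% of the stretching of the two breaking bonds in the imaginary mode, and C6-O1 makes up 43% of the stretching of the two breaking bonds in the imaginary mode.

That leaves the energy. The level is ωB97X-D/def2-SVP//B3LYP-D3(BJ)/def2-SVP in the gas phase and the energies are given in electronic energy, unless something else is named; a barrier is counted from the minimum at the reactant end of the path. The balance of the whole step is a reaction energy of 5.1 kcal/mol in electronic energy between the minima at the two ends of the path at ωB97X-D/def2-SVP//B3LYP-D3(BJ)/def2-SVP in the gas phase.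

The climb itself is a barrier in electronic energy above the minimum at the reactant end of the path at ωB97X-D/def2-SVP//B3LYP-D3(BJ)/def2-SVP in the gas phase that comes to 49.7 kcal/mol. The blind forecast of 38.0 kcal/mol for the barrier in electronic energy above the minimum at the reactant end of the path at ωB97X-D/def2-SVP//B3LYP-D3(BJ)/def2-SVP in the gas phase lies 11.7 kcal/mol under the calculated value.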